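`C[CH:8]=[N+:5]=[N-:2].COC(OC)[C:3]#[CH:1]`

Note to self: read the drawing before anything else. C8 carries one methyl group and one hydrogen, and it is bonded to N5, which is bonded to the terminal N2. In the alkyne, C1 is the end that bears a hydrogen, and C3 bears the carbon with the two methoxy groups, the dimethyl acetal. The whole step: `C[CH:8]=[N+:5]=[N-:2].COC(OC)[C:3]#[CH:1]>>COC(OC)[C:3]1=[CH:1][C@@H:8](C)[N:5]=[N:2]1`. As drawn, from left to right, this step is a 1,3-dipolar cycloaddition of a diazo compound to an alkyne.

Two bonds form: C8-C1 and N2-C3. They close a ring of five atoms: C1, C3, N2, N5 and C8. C1-C3 drops to a double bond and C8-N5 drops to a single bond.

What height of barrier would one expect from these structures alone? The forecaster reasoned that the methyl on C8 would speed the addition a little. It reasoned that the acetal on C3 should lower the barrier a bit through the pull of its two oxygens. The forecaster judged that an ester or a cyano group would do far more. The forecaster expected an exothermic step because two pi bonds would be traded for two sigma bonds. It reasoned that the saturated carbon in the product ring would temper that release somewhat. The new bonds should outweigh what the diazo group loses.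

Time for energies. Here the level is ωB97M-V/def2-TZVP//B3LYP-D3(BJ)/def2-SVP in the gas phase, energies are told in electronic energy and a barrier is measured from the separated molecules, save where something else is named. At the saddle point the reacting atoms form a ring of five atoms. The calculation gives a 12.5 kcal/mol barrier in electronic energy above the separated molecules at ωB97M-V/def2-TZVP//B3LYP-D3(BJ)/def2-SVP in the gas phase for reaching that structure. The blind forecast of 14.0 kcal/mol for the barrier in electronic energy above the separated molecules at ωB97M-V/def2-TZVP//B3LYP-D3(BJ)/def2-SVP in the gas phase came out 1.5 kcal/mol too high, which counts as a hit.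

Next question: what does the choice of method do to that climb? Keeping the structures of the saddle point and of the minima on both sides as B3LYP-D3(BJ)/def2-SVP gave them, the barrier in electronic energy above the separated molecules in the gas phase is 9.4 kcal/mol at B3LYP-D3(BJ)/def2-SVP, 13.8 kcal/mol at B3LYP/6-31G(d), 12.1 kcal/mol at M06-2X/6-311+G(d,p) and 12.5 kcal/mol at ωB97M-V/def2-TZVP. Set against the geometry's own level, in electronic energy in the gas phase, the change from B3LYP-D3(BJ)/def2-SVP to B3LYP/6-31G(d)//B3LYP-D3(BJ)/def2-SVP raises the barrier, counted from the separated molecules, by 4.4 kcal/mol. Likewise, in electronic energy in the gas phase, the change from B3LYP-D3(BJ)/def2-SVP to M06-2X/6-311+G(d,p)//B3LYP-D3(BJ)/def2-SVP raises the barrier, counted from the separated molecules, by 2.7 kcal/mol.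

The continuum media come last. For the polar medium, the barrier, counted from the separated molecules, moves by 0.6 kcal/mol on the way from the gas phase into a conductor-like polarizable continuum model of acetonitrile, at B3LYP-D3(BJ)/def2-SVP, in electronic energy: the two values count as about the same. Next, the barrier, counted from the separated molecules, moves by 0.0 kcal/mol on the way from the gas phase into the SMD (solvation model based on density) continuum model of acetonitrile, at B3LYP-D3(BJ)/def2-SVP, in electronic energy: the two values count as about the same. Then, the barrier, counted from the separated molecules, moves by 0.4 kcal/mol on the way from the gas phase into a conductor-like polarizable continuum model of toluene, at B3LYP-D3(BJ)/def2-SVP, in electronic energy: the two values count as about the same. Finally, the barrier, counted from the separated molecules, moves by 0.1 kcal/mol on the way from the gas phase into the SMD (solvation model based on density) continuum model of toluene, at B3LYP-D3(BJ)/def2-SVP, in electronic energy: the two values count as about the same.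

Now, where the step leads. The step yields a reaction energy that comes to -54.9 kcal/mol in electronic energy between the minima at the two ends of the path at ωB97M-V/def2-TZVP//B3LYP-D3(BJ)/def2-SVP in the gas phase. The path gives a reaction energy that comes to -50.1 kcal/mol in electronic energy between the minima at the two ends of the path at B3LYP-D3(BJ)/def2-SVP in the gas phase. The two sides show a reaction energy that comes to -60.5 kcal/mol in electronic energy between the separate, relaxed molecules of the two sides at ωB97M-V/def2-TZVP//B3LYP-D3(BJ)/def2-SVP in the gas phase. The blind forecast of -50.0 kcal/mol for the reaction energy in electronic energy between the separate, relaxed molecules of the two sides at ωB97M-V/def2-TZVP//B3LYP-D3(BJ)/def2-SVP in the gas phase came out 10.5 kcal/mol too high.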